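`CO[C:6]1=[C:1](C)[CH2:9][S:3](=O)(=O)[CH2:8]1`

Both reactants are rings in which S3, bearing its two oxygens, is flanked by the methylene carbons C8 and C9, and the ring double bond joins C6 to C1. C1 carries a methyl group in both, and C6 carries the group that varies: methoxy in `COC1=C(C)CS(=O)(=O)C1`, (methoxycarbonyl)methyl in `COC(=O)CC1=C(C)CS(=O)(=O)C1`. The methoxy member undergoes `CO[C:6]1=[C:1](C)[CH2:9][S:3](=O)(=O)[CH2:8]1>>CO[C:6]([C:1](C)=[CH2:9])=[CH2:8].O=[S:3]=O`, and the other member undergoes the same change. C9-S3 and C8-S3 break, sulfur dioxide departs, C1-C6 drops to a single bond, and C6-C8 and C9-C1 rise to double bonds. The varied group thus stands directly on a reacting atom, one bonded to C8. In the methoxy member an oxygen is attached to C6 itself; in the other a methylene stands between C6 and the ester group.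

From the structures alone, the forecaster reasoned that the carbon framework would carry a surplus of electron density at the transition state. The forecaster mistakenly took this surplus as a reason why a lone pair on oxygen should stabilise that transition state more than the reactant, where it would meet one isolated double bond; a lone-pair donor in fact stabilises an electron-poor framework, not an electron-rich one. The ester-bearing methylene was thought to act as a neutral reference. The forecaster expected the methoxy member to have the lower barrier. The margin should be small because conjugation of the oxygen with the ring double bond in the reactant should cancel part of the gain.

Energies are given in electronic energy at ωB97M-V/def2-TZVP//B3LYP-D3(BJ)/def2-SVP in the gas phase, unless something else is named, and a barrier is counted from the reactant at its lowest located minimum. As for the ordering of the two members, the blind forecast that the methoxy member would have the lower barrier holds: the barrier in electronic energy above the reactant at its lowest located minimum at ωB97M-V/def2-TZVP//B3LYP-D3(BJ)/def2-SVP in the gas phase for the methoxy member, 31.4 kcal/mol, is lower than that for the (methoxycarbonyl)methyl member, 33.3 kcal/mol. The blind forecast of 1.5 kcal/mol for the gap by which the methoxy member would lie below the other, both barriers taken in electronic energy above the reactant at its lowest located minimum at ωB97M-V/def2-TZVP//B3LYP-D3(BJ)/def2-SVP in the gas phase, came out 0.4 kcal/mol too small, which counts as a hit. In the calculation, the barrier in electronic energy above the reactant at its lowest located minimum at ωB97M-V/def2-TZVP//B3LYP-D3(BJ)/def2-SVP in the gas phase of the (methoxycarbonyl)methyl member lies 1.9 kcal/mol above that of the methoxy member. The barrier in electronic energy above the reactant at its lowest located minimum at B3LYP-D3(BJ)/def2-SVP in the gas phase for the methoxy member, 17.9 kcal/mol, and that for the (methoxycarbonyl)methyl member, 18.7 kcal/mol, are about the same.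

Each transition state comes next. The bond beside the varied group is C8-S3, with C8 attached directly to C6. C8-S3 at the transition state of the (methoxycarbonyl)methyl member, 2.21 Å, is longer than that bond at the transition state of the methoxy member, 2.08 Å. The other bond to sulfur is C9-S3, attached through C9 to the methyl-bearing C1. C9-S3 at the transition state of the methoxy member, 2.36 Å, is shorter than that bond at the transition state of the (methoxycarbonyl)methyl member, 2.41 Å. Within each ring the two bonds to sulfur can also be set side by side. For the methoxy member, C8-S3 at the transition state of the methoxy member, 2.08 Å, is shorter than C9-S3, 2.36 Å. For the other member, C8-S3 at the transition state of the (methoxycarbonyl)methyl member, 2.21 Å, is shorter than C9-S3, 2.41 Å. Along the path, the transition state is central in both members. The step ends at the diene and sulfur dioxide as separate molecules, and the reaction energy in electronic energy between the separate, relaxed molecules of the two sides at ωB97M-V/def2-TZVP//B3LYP-D3(BJ)/def2-SVP in the gas phase for the (methoxycarbonyl)methyl member, 18.2 kcal/mol, is higher than that for the methoxy member, 14.5 kcal/mol.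

Now the charges on the reacting atoms. By bond order is meant the Wiberg bond order in the IAO basis, by charge the IAO charge, at B3LYP-D3(BJ)/def2-SVP. Starting at C9, the charge on C9 at the transition state of the methoxy member, -0.31 e, and that at the transition state of the (methoxycarbonyl)methyl member, -0.31 e, are about the same. On sulfur, the charge on S3 at the transition state of the (methoxycarbonyl)methyl member, 1.52 e, is more negative than that at the transition state of the methoxy member, 1.56 e. At the carbon beside the varied group, the charge on C8 at the transition state of the methoxy member, -0.42 e, is more negative than that at the transition state of the (methoxycarbonyl)methyl member, -0.34 e.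

How does the barrier go with the charge on C8 at the transition state?

In this pair the lower barrier in electronic energy above the reactant at its lowest located minimum at ωB97M-V/def2-TZVP//B3LYP-D3(BJ)/def2-SVP in the gas phase goes with the more negative charge on C8 at the transition state.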